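How far along its path does the saddle point lie in `O=[C:5]=[CH:3]F.O=[C:7]=[CH:2]F>>O=[C:5]1[C@@H:3](F)[C:7](=O)[C@@H:2]1F`, and where does that stand among steps of its kind?

C3-C7 and C5-C2 are the two bonds to make, and each joins a carbon of one molecule to a carbon of the other. As drawn, from left to right, this step is a [2+2] cycloaddition of two ketenes to a cyclobutane-1,3-dione. Now let us take the structures one at a time. The two reactants have one and the same constitution, `O=C=CF`, a ketene with a fluorine on its end carbon. Only the labels tell them apart. In `O=[C:5]=[CH:3]F`, C5 is the middle carbon: it holds an oxygen by a double bond and C3 by another double bond. C3 is the end carbon, and it bears one fluorine and one hydrogen. In `O=[C:7]=[CH:2]F`, C7 stands in the place of C5 and C2 in the place of C3: C7 holds its oxygen and a double bond to C2, and C2 bears one fluorine and one hydrogen.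

Next, see which atoms pair up. C3-C7 forms between the fluorine-bearing carbon of one molecule and the oxygen-bearing carbon of the other. C5-C2 forms the same way round, from the oxygen-bearing carbon C5 to the fluorine-bearing carbon C2. C3-C5 drops to a single bond, and C2-C7 drops to a single bond. As drawn, no bond breaks. Both carbon-oxygen double bonds stand on each side of the arrow, and so do both carbon-fluorine bonds, and each hydrogen stays on its carbon.

The product is `O=[C:5]1[C@@H:3](F)[C:7](=O)[C@@H:2]1F`. Its ring atoms run C5, C3, C7, C2 and back to C5, so a four-membered ring closes. C5 and C7 each carry a doubly bonded oxygen, and they are bonded to C3 and to C2. C3 and C2 each carry one fluorine and one hydrogen, and both are drawn as stereocentres with a given configuration. The four reacting atoms therefore bear oxygen, fluorine and hydrogen, and no further carbon group sits on any of them.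

Counted from the complex of the two partners, the energies are electronic, at B3LYP-D3(BJ)/def2-SVP in the gas phase; how far a bond has come is measured by the share made of its change in Wiberg bond order from end to end of the path. The barrier comes to 9.3 kcal/mol, the reaction energy to -37.1 kcal/mol. The saddle point in numbers: C3-C7 1.90 Å (bond order 0.45) and C5-C2 2.90 Å (bond order 0.07). On the mean the two forming bonds have come 29% of their way at the saddle point; the 68 steps of its class computed alike show a median of 39%, eight of ten between 29% and 47%: this step lies at the lower edge of that span. These steps split at their median reaction energy, -27.8 kcal/mol: the more downhill half has its saddle points at a median of 33%, the other half at 43%: in this class the bonds have come less far at the saddle points of the more downhill steps; this step is of the more downhill half. Three classes computed alike, in the order of their median reaction energies, each with that median and with the median of how far the bonds have come at its saddle points: 222 steps of the kind a diimide reduction of an alkene: -71.4 kcal/mol, 21%; this step's own class, 68 steps: -27.8 kcal/mol, 39%; 284 steps of the kind a four-electron ring opening of a 1-azetine: -6.2 kcal/mol, 46%. In 99 of every 100 steps of this step's class the bond that stands in C3-C7's place is further along at the saddle point than the one in C5-C2's, in 1 the other way round; in 0 the two are level or no call can be made; in this step C3-C7 is the further along.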